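`C[C:9]#[N+:1][O-:4].CO[C:7]1=[CH:3]CCC1=O>>CO[C@@:7]12C(=O)CC[C@@H:3]1[O:4][N:1]=[C:9]2C`

`C[C:9]#[N+:1][O-:4].C[C:7]1=[CH:3]CCC1=O>>C[C:9]1=[N:1][O:4][C@@H:3]2CCC(=O)[C@:7]12C`

As drawn, from left to right, either reaction is a 1,3-dipolar cycloaddition of a nitrile oxide to an alkene.

A single group separates the two reactions: the methoxy member carries a methoxy group on C7 of its alkene, and the methyl member carries a methyl group on that same atom. The alkene partner in each is a cyclopentenone, a five-carbon ring with a ketone, whose ring double bond joins C7 and C3. C7 stands next to the ketone carbon, and C3 bears one hydrogen. The other partner, common to both reactions, is acetonitrile oxide: C9 carries a methyl group and is triple-bonded to N1, which bears the formal positive charge and is bonded to O4, which bears the formal negative charge. Two bonds form in each reaction: C9-C7 and O4-C3. No drawn connection between atoms is broken; C7-C3 drops to a single bond, and the C9-N1 triple bond becomes a double bond. The changed group stands directly on a reacting atom, C7, which gains a bond. Each product is bicyclic: a five-membered isoxazoline ring of O4, N1, C9, C7 and C3 is fused along C7-C3 to a cyclopentanone ring. C7 is now a quaternary carbon, bonded to C9, C3, the ketone carbon and the methoxy or methyl group.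

At 1.0 kcal/mol or less a gap counts as too close to call; the numbers compared are electronic energies in the gas phase; one set of geometries, from B3LYP-D3(BJ)/def2-SVP, serves both levels; the two barriers have the same kind of zero: the separated molecules. The methoxy member's barrier stands at 9.6 kcal/mol and the methyl member's at 7.4 kcal/mol at B3LYP-D3(BJ)/def2-SVP; the gap is 2.2 kcal/mol, and the lower barrier is the methyl member's. For the methoxy member the barrier at B3LYP-D3(BJ)/def2-TZVP is 13.4 kcal/mol, for the methyl member it is 10.9 kcal/mol, a gap of 2.5 kcal/mol with the methyl member as the lower. Set against B3LYP-D3(BJ)/def2-SVP, B3LYP-D3(BJ)/def2-TZVP moves the methoxy member's barrier by +3.8 kcal/mol and the methyl member's by +3.5 kcal/mol; taken as the methyl member's barrier less the methoxy member's, the gap is -2.2 kcal/mol at B3LYP-D3(BJ)/def2-SVP and -2.5 kcal/mol at B3LYP-D3(BJ)/def2-TZVP, a move of 0.3 kcal/mol. For the 781 pairs counted in this class, which 884 reactions make up, the same change of level moves a barrier by 2.8 kcal/mol in the median and a pair's gap by 0.3 kcal/mol, sizes without sign; eight of ten gaps move by 0.7 kcal/mol or less; counted over the 445 pairs whose gap is called at B3LYP-D3(BJ)/def2-SVP: the same order at B3LYP-D3(BJ)/def2-TZVP in 378, the other order in none, too close to call in 67; the count takes in this pair too. Should a further pair of this class come up, the gap at B3LYP-D3(BJ)/def2-SVP stands for the gap at B3LYP-D3(BJ)/def2-TZVP, give or take 0.7 kcal/mol in eight cases of ten; against a gap's 0.3 kcal/mol, a barrier's own median move is 2.8 kcal/mol: twice as much or more; these numbers are on the change of level alone, not on how true either level is. Here the gap moves by 0.3 kcal/mol, which is within the allowance of 0.7 kcal/mol; and the order stands: the lower barrier is the methyl member's at B3LYP-D3(BJ)/def2-SVP and at B3LYP-D3(BJ)/def2-TZVP.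

How often such an estimate holds was counted on some computed cases of the class; for further cases it may hold less often.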